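`C1CO[B:5]([CH2:2][CH:6]=[CH2:7])O1.FC[CH:8]=[O:3]`

Boron B5 carries two ring oxygens and an allyl chain, and the carbonyl carbon C8 carries a fluoromethyl group and a hydrogen, in the reaction `C1CO[B:5]([CH2:2][CH:6]=[CH2:7])O1.FC[CH:8]=[O:3]>>FC[C@@H:8]([CH2:7][CH:6]=[CH2:2])[O:3][B:5]1OCCO1`. The step drawn here, read from left to right, is an allylboration of an aldehyde.

The boron partner, `[CH2:7]=[CH:6][CH2:2][B:5]1OCCO1`, is a five-membered ring of B5, two oxygens and two methylene carbons, and it holds the allyl chain through C2-B5. Along that chain, C2 is a methylene carbon, C6 bears one hydrogen, and C7 is the methylene end of the C7-C6 double bond. The other molecule, `[O:3]=[CH:8]CF`, is fluoroacetaldehyde: its carbonyl group is O3-C8, and the fluorine stands on the carbon next to C8.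

Six atoms take part in the bond changes: B5, C2, C6, C7, C8 and O3. C7-C8 forms, joining the allyl terminus to the carbonyl carbon. B5-O3 forms, joining the carbonyl oxygen to boron. C2-B5 breaks. C6-C2 rises to a double bond, C7-C6 drops to a single bond, and O3-C8 drops to a single bond. The five-membered ring on boron and the carbon-fluorine bond take no part in any bond change as drawn. At the saddle point the reacting atoms form a ring of six atoms, a chair.

What is new in `[CH2:2]=[CH:6][CH2:7][C@H:8](CF)[O:3][B:5]1OCCO1` is a stereocentre at C8, which bears the hydrogen, the fluoromethyl group, O3 and C7, and a terminal alkene at C6-C2; B5 keeps its five-membered ring and now bears three oxygens.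

Gas phase, electronic energies, barriers from the complex of the two partners; the geometries come from B3LYP-D3(BJ)/def2-SVP. Counted from the separated molecules this step's barrier at B3LYP-D3(BJ)/def2-SVP is negative, -2.2 kcal/mol: the two first bind to a complex 10.2 kcal/mol below them, and the saddle point still lies below where they started; so the barriers here count from that complex. One caution: in a basis of this size each partner borrows the other's basis functions once the two are close, which lowers the complex and the transition state by a few kcal/mol against the separated molecules (basis-set superposition). From B3LYP-D3(BJ)/def2-SVP to ωB97M-V/def2-TZVP this step's barrier goes from 8.0 kcal/mol to 10.5 kcal/mol: by +2.5 kcal/mol. Eight of ten of the 112 steps of its class computed alike show a move between +2.6 kcal/mol and +4.8 kcal/mol, with a median of +3.5 kcal/mol: this step lies under the lower end of that span. For a next step of this class computed alike: add the class's median to the barrier at B3LYP-D3(BJ)/def2-SVP and allow for 1.3 kcal/mol: in eight of ten or more of these steps the sum lay that near the barrier at ωB97M-V/def2-TZVP. For this step the sum is 11.5 kcal/mol and the barrier at ωB97M-V/def2-TZVP 10.5 kcal/mol: 1.0 kcal/mol apart, within the allowance; the allowance is the longer of the span's two sides, so a step beyond the span's nearer end can still lie within the allowance; with nothing added the two barriers lie 2.5 kcal/mol apart; this step is one of the 112 steps counted.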